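What sits on the reacting atoms of `C[C:8]#[N+:5][S-:2].C[C:9](C)=[CH:1]C1CC1>>C[C:8]1=[N:5][S:2][C:9](C)(C)[C@@H:1]1C1CC1`? C8 carries one methyl group and is triply bonded to N5, and N5 is bonded to S2, so this partner offers a chain of three atoms, C8, N5 and S2, with a formal positive charge on N5 and a formal negative charge on S2. Neither N5 nor S2 carries a group of its own. In the other partner a double bond joins C1 and C9: C9 carries two methyl groups, and C1 carries one hydrogen and a cyclopropyl ring.

Which atoms meet? As drawn, the product joins C8 to C1 and S2 to C9. The end of the chain with the methyl group meets the carbon with the cyclopropyl ring, and the sulfur end meets the carbon with the two methyl groups.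

What comes out? The product `CC1=NSC(C)(C)[C@@H]1C1CC1` holds a new five-membered ring of three carbons, one nitrogen and one sulfur. The cyclopropyl ring stands on that new ring as a substituent.

How do the bonds change? Two bonds form in the same step, C8-C1 and S2-C9, and no bond breaks as drawn. The C8-N5 triple bond is a double bond in the product, and C1-C9 drops to a single bond. N5 and S2 remain joined by a single bond, and the drawn product bears no formal charge on either of them. C1 is a stereocentre in the product, drawn with one configuration.

How high is the barrier of this step?

No structure was relaxed in a solvent: each number there rests on single points at the gas-phase geometries and is set against the gas phase; energies are electronic, at B3LYP-D3(BJ)/def2-SVP, the barrier counted from the complex of the two partners; 0.5 kcal/mol or less counts as about the same.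

For this step the calculation finds a barrier of 15.9 kcal/mol in the gas phase.

Acetonitrile raises the barrier by 1.8 kcal/mol in the conductor-like model and raises it by 2.3 kcal/mol in SMD.

C9 holds its two methyl groups on both sides of the step.

Toluene raises the barrier by 0.9 kcal/mol in the conductor-like model and raises it by 1.6 kcal/mol in SMD.

Of the two solvents in the conductor-like model, acetonitrile gives the higher barrier, by 0.9 kcal/mol.

C1 holds its cyclopropyl ring on both sides of the step.

By charge is meant the IAO charge.

The labelled atoms are C8, N5 and S2 of the chain and C1 and C9 of the double bond: C8-C1 and S2-C9 form at them, the C8-N5 triple bond is a double bond in the product, and C1-C9 drops to a single bond.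

The labelled atoms bear about as much charge, whatever its sign, at the transition state as at the reactant end of the path.

Take 100 steps computed alike whose labelled atoms bear about as much charge, signs aside, at the transition state: acetonitrile in the conductor-like model lowers the barrier in 48 of them, leaves it about the same in 35 and raises it in 17; this step is among the 17 with the higher barrier; in SMD acetonitrile raises this step's barrier.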